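In `C[N+:5](=[CH2:4])[N-:1]C(=O)C(F)(F)F.C/[CH:3]=[CH:8]\C=O>>C[N:5]1[CH2:4][C@@H:8](C=O)[C@@H:3](C)[N:1]1C(=O)C(F)(F)F`, the bonds to be made are C4-C8 and N1-C3, while C4-N5 and C8-C3 each drop to a single bond. The step drawn here, read from left to right, is a 1,3-dipolar cycloaddition of an azomethine imine to an alkene. The azomethine imine is a chain of three atoms, C4, N5 and N1. C4 is a methylene end, doubly bonded to N5. N5 carries a methyl group and the formal positive charge. N1 carries the formal negative charge and a trifluoroacetyl group, whose carbonyl carbon is bonded directly to N1. The second molecule is an aldehyde with a double bond between C8 and C3. C8 bears the formyl group and C3 a methyl group, and the double bond is drawn cis, with these two groups on the same side. The product side holds one molecule, a five-membered ring running N1, N5, C4, C8, C3 and back to N1. C4-C8 joins the methylene end to the carbon bearing the formyl group, and N1-C3 joins the nitrogen bearing the trifluoroacetyl group to the carbon bearing the methyl group. The formal charges on N5 and N1 are gone on this side. C3 and C8 are drawn as stereocentres, each with a defined configuration. The transition state of this step is exo, with the formyl group as reference group, and s-cis. In this class two molecules become one; the level is B3LYP-D3(BJ)/def2-SVP in the gas phase, for geometries and harmonic frequencies too; both reaction energies are taken between the separate, relaxed molecules of the two sides, the reactant side's energy being taken off the product side's; 298.15 K, every species an ideal gas at 1 atm. The electronic reaction energy of this step, -39.1 kcal/mol, becomes -19.8 kcal/mol in free energy: the correction amounts to +19.3 kcal/mol. Two molecules end as one, so free motion has turned into vibration: the entropy term alone comes to +16.1 kcal/mol; beside the entropy term stands +3.2 kcal/mol of zero-point energy and thermal enthalpy. Class aside, over 22,021 computed steps in which two molecules become one, none larger than 28 non-hydrogen atoms, the median of the corrections is +18.1 kcal/mol and four in five fall between +16.1 kcal/mol and +19.7 kcal/mol; for a step whose class is not counted, that gives: electronic reaction energy plus 18.1 kcal/mol, margin 2.0 kcal/mol. That margin comes from the classes counted, most of them cycloadditions, and does not hold for every class: many steps that join two molecules add only about 15 kcal/mol. For the 238 steps counted in this class alone the correction has a median of +18.7 kcal/mol and spans +17.7 kcal/mol to +19.7 kcal/mol in four cases of five; the step told here stands inside that range. The reaction energy in free energy of a further step of this class is estimated by its electronic reaction energy plus 18.7 kcal/mol, the margin being 1.0 kcal/mol, that range's farthest reach from its median; neither margin says how accurate a reaction energy is at this level: each measures the spread of the correction. This step by the coarser rule: -21.0 kcal/mol, against -19.8 kcal/mol from the calculation, a gap of 1.2 kcal/mol, inside that rule's margin of 2.0 kcal/mol. With the class known, -39.1 kcal/mol plus 18.7 kcal/mol comes to -20.4 kcal/mol, which leaves 0.6 kcal/mol to the computed -19.8 kcal/mol, inside the class's margin of 1.0 kcal/mol; on this step the class's rule is the closer of the two.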